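The reaction as drawn is `COC(=O)[c:6]1c(=O)o[cH:8][cH:7][cH:3]1.C[CH:5]=[CH2:9]>>COC(=O)[C@@:6]12C(=O)O[C@@H:8]([CH:7]=[CH:3]1)[C@H:5](C)[CH2:9]2`, and the groups at its reacting atoms can be read from it. In the pyrone `COC(=O)[c:6]1[cH:3][cH:7][cH:8]oc1=O`, C6 carries a methyl ester group and is bonded to the lactone carbonyl carbon of the ring. C8, at the other end of the run of ring carbons C6, C3, C7 and C8, carries a hydrogen and is bonded to the ring oxygen. The partner `[CH2:9]=[CH:5]C` is propene: C5 carries the methyl group and a hydrogen, and C9 is the methylene end.

As drawn, from left to right, this step is a Diels-Alder reaction of a 2-pyrone with an alkene.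

Two bonds form, C6-C9 and C8-C5. The double bonds C6-C3 and C7-C8 of the pyrone each drop to a single bond, and C3-C7 rises to a double bond. The double bond C9-C5 of propene drops to a single bond. The product `COC(=O)[C@:6]12[CH:3]=[CH:7][C@H:8](OC1=O)[C@H:5](C)[CH2:9]2` has a new six-membered carbocycle of C6, C3, C7, C8, C5 and C9, bridged between C6 and C8 by the lactone unit. C6 now bears the ester group, the lactone carbonyl, C3 and C9; C8 bears a hydrogen, the ring oxygen, C7 and C5.

Counted from the separated molecules: electronic energies, gas phase, geometries from B3LYP-D3(BJ)/def2-SVP throughout. The barrier of this step: 15.8 kcal/mol at B3LYP-D3(BJ)/def2-SVP; 19.9 kcal/mol at B3LYP-D3(BJ)/def2-TZVP; the move, +4.1 kcal/mol. For that change the class's median is +4.8 kcal/mol over 180 steps computed alike; eight of ten lie between +4.0 kcal/mol and +6.1 kcal/mol; this step lies inside that span. The barrier at B3LYP-D3(BJ)/def2-SVP with the class's median added came within 1.3 kcal/mol of the barrier at B3LYP-D3(BJ)/def2-TZVP in eight of ten or more of these steps: allow for as much on a next step of the class. Taken as it is, this step's barrier at B3LYP-D3(BJ)/def2-SVP misses the one at B3LYP-D3(BJ)/def2-TZVP by 4.1 kcal/mol; the class's median added gives a sum of 20.6 kcal/mol, 0.7 kcal/mol away: within the allowance. The 180 steps counted do not include this step.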